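In `Fc1c(F)c(F)c([N:7]=[N+:9]=[N-:4])c(F)c1F.O=C1OC[CH:3]=[CH:1]1>>O=C1OC[C@H:3]2[N:7](c3c(F)c(F)c(F)c(F)c3F)[N:9]=[N:4][C@@H:1]12` two bonds have to form, N7-C3 and N4-C1. No bond breaks as drawn. C3-C1 drops to a single bond, and N7-N9 drops to a single bond.

The step drawn here, read from left to right, is a 1,3-dipolar cycloaddition of an azide to an alkene.

Partner A is `[N-:4]=[N+:9]=[N:7]c1c(F)c(F)c(F)c(F)c1F`, which bears N4, N7 and N9, and partner B is `O=C1[CH:1]=[CH:3]CO1`, which bears C1 and C3. The pentafluorophenyl ring sits on N7. N9, in the middle of the nitrogen chain, carries the formal positive charge, and N4, at its free end, the formal negative one. Partner B is a five-membered ring in which C1 is joined to the carbonyl carbon and C3 to the methylene group that bears the ring oxygen. N7, N9, N4, C1 and C3 end up in a new five-membered ring, fused to the old one at C3-C1.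

Does N7-C3 run ahead of N4-C1, or the reverse, and how far has each come at the saddle point? The bond orders are of Wiberg's kind, in the IAO basis and the charges are IAO charges, at B3LYP-D3(BJ)/def2-SVP. The two forming bonds stand at 2.07 Å for N7-C3 and 2.12 Å for N4-C1 at the transition state. The finished ring has N7-C3 measuring 1.47 Å at the product end of the path and N4-C1 measuring 1.49 Å. The bond order of N7-C3 at the transition state, 0.36, and that of N4-C1, 0.37, are about the same, and N7-C3 and N4-C1 are about equally far along at the transition state. The two forming bonds have made 38% of their change in bond order on average at the transition state, and the transition state is early. The bonds already present in the partners stand at N7-N9 with a bond order of 1.34 at the transition state, C3-C1 with a bond order of 1.44 and N4-N9 with a bond order of 2.12.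

Does the path pause between the two ring closures? Along the path N4-C1 and N7-C3 change together, and the path runs in one stage.

Which partner gives electrons to which? Of the two possible orbital pairings, the gap from the HOMO of partner A to the LUMO of partner B at B3LYP-D3(BJ)/def2-SVP, 5.4 eV, is smaller than the gap from the HOMO of partner B to the LUMO of partner A at B3LYP-D3(BJ)/def2-SVP, 5.8 eV. As for the charge on each molecule, partner B has given up 0.03 e of charge at the transition state, and partner A has taken up 0.03 e of charge at the transition state.

How high is the climb to this point? Here the level is ωB97M-V/def2-TZVP//B3LYP-D3(BJ)/def2-SVP in the gas phase, energies are told in enthalpy and a barrier is measured from the complex of the two partners, save where something else is named. The calculation gives a barrier that comes to 26.3 kcal/mol in enthalpy above the complex of the two partners at ωB97M-V/def2-TZVP//B3LYP-D3(BJ)/def2-SVP in the gas phase.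

What does it cost to bend each partner into its shape at the saddle point? The electronic distortion energy of partner A at B3LYP-D3(BJ)/def2-SVP in the gas phase, 22.3 kcal/mol, is larger than that of partner B, 8.5 kcal/mol. Against that stands an electronic interaction energy of -18.1 kcal/mol between the two distorted partners at the transition state at B3LYP-D3(BJ)/def2-SVP in the gas phase.

Where does the step end? It closes with a reaction energy of -13.3 kcal/mol in enthalpy between the minima at the two ends of the path at ωB97M-V/def2-TZVP//B3LYP-D3(BJ)/def2-SVP in the gas phase.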